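`COC[C@@H:6]1[O:4][O:7][O:2][CH2:3]1`

C3-C6 and O7-O4 are the bonds that have to break in `COC[C@@H:6]1[O:4][O:7][O:2][CH2:3]1>>[O+:2]([O-:7])=[CH2:3].COC[CH:6]=[O:4]`. As drawn, from left to right, this step is a cycloreversion of a primary ozonide to a carbonyl oxide and a carbonyl compound. The reactant is a ring of five atoms: C3 and C6 are its two carbons, and O2, O7 and O4 form an unbroken chain of three oxygens between them. C3 is a methylene carbon bonded to O2. C6 carries one hydrogen and a methoxymethyl group, is bonded to O4, and is the one stereocentre drawn. C3-O2 rises to a double bond in the carbonyl oxide `[CH2:3]=[O+:2][O-:7]`, where O2 carries the formal positive charge and the terminal O7 the formal negative charge. O4-C6 rises to a double bond in the aldehyde `COC[CH:6]=[O:4]`, methoxyacetaldehyde, and C6 is a stereocentre there no longer. The geometries are those optimised in the gas phase, and a solvent model enters by single-point energies on them; barriers are told in electronic energy, at B3LYP-D3(BJ)/def2-SVP; as its zero a barrier has the reactant at its lowest located minimum. In the gas phase this step's barrier is 16.6 kcal/mol; in a conductor-like polarizable continuum model of acetonitrile it is 13.7 kcal/mol, a shift of -2.9 kcal/mol with the change of medium. In the class as counted, 32 steps, the barrier shifts by a median of -3.1 kcal/mol, in eight of ten steps by -3.6 kcal/mol to -2.4 kcal/mol; this step, itself counted, lies within that span. As for a further step of this class, the barrier in the conductor-like model of acetonitrile is estimated as the one in the gas phase less 3.1 kcal/mol; the margin on that is 0.7 kcal/mol, the farthest that the span runs from its median; the margin tells how well the one medium's barrier can stand in for the other's, nothing on the continuum model's accuracy. With this step's own numbers the rule reads 16.6 kcal/mol less 3.1 kcal/mol, or 13.5 kcal/mol, beside 13.7 kcal/mol computed in the conductor-like model of acetonitrile, and that leaves 0.2 kcal/mol, inside the margin; with nothing taken off the gap would be 2.9 kcal/mol.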